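Student: How high is the climb when these two molecules close into a ring, and what does the top of it look like?

Tutor: Let us start from the drawing and reason forward from there. `FC(F)(F)[C:5]#[N+:1][O-:6].CC[C:8](C(F)(F)F)=[O:7]>>CC[C@@:8]1(C(F)(F)F)[O:6][N:1]=[C:5](C(F)(F)F)[O:7]1`

The step drawn here, read from left to right, is a 1,3-dipolar cycloaddition of a nitrile oxide to a carbonyl group.

Partner A is `[O-:6][N+:1]#[C:5]C(F)(F)F`, which bears N1, C5 and O6, and partner B is `CC[C:8](=[O:7])C(F)(F)F`, which bears O7 and C8.

Look at partner A first. C5 carries a trifluoromethyl group and is drawn triple-bonded to N1, which has a formal plus charge, and O6 on N1 has a formal minus charge. In partner B, O7 is double-bonded to C8, and C8 carries an ethyl group and a second trifluoromethyl group. Each of the two carbons that react therefore bears a trifluoromethyl group.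

Now compare the two sides of the drawing. The product is a five-membered ring. Two bonds form, C5-O7 and O6-C8, and they tie the two ends of partner A to the two atoms of the carbonyl group. O7-C8 drops to a single bond, and C5-N1 is drawn as a double bond in the product. Several questions remain open. How close have the new bonds come at the top of the climb? Which way does charge move between the partners? What does it cost to bend each partner into shape?

Begin with the path itself: the path runs in one stage. At its top the reacting atoms form a ring of five atoms. The optimised structure has C5-O7 at 1.94 Å and O6-C8 at 2.17 Å at the transition state. Compare C5-O7 at 1.35 Å at the product end of the path and O6-C8 at 1.43 Å.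

For the next question, by bond order is meant the Wiberg bond order in the IAO basis, by charge the IAO charge, at B3LYP-D3(BJ)/def2-SVP. Is one new bond further along than the other? The bond order of C5-O7 at the transition state, 0.32, and that of O6-C8, 0.27, are about the same. C5-O7 has covered 30% of the way to its product bond order at the transition state, and O6-C8 has covered 28% of the way to its product bond order. At the transition state, C5-O7 and O6-C8 are about equally far along. Where on the path does this point lie? The two forming bonds have made 29% of their change in bond order on average at the transition state, and the transition state is early.

Which way does the charge go? Partner A has given up 0.05 e of charge at the transition state, and partner B has taken up 0.05 e of charge at the transition state.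

Now the energies: here the level is ωB97M-V/def2-TZVP//B3LYP-D3(BJ)/def2-SVP in the gas phase, energies are told in enthalpy and a barrier is measured from the complex of the two partners, save where something else is named. Bending the partners into shape comes at a price, and the electronic distortion energy of partner A at B3LYP-D3(BJ)/def2-SVP in the gas phase, 24.7 kcal/mol, is larger than that of partner B, 5.9 kcal/mol. The contact between them pays part of it back: the 24.7 kcal/mol of electronic energy to distort partner A, the 5.9 kcal/mol of electronic energy to distort partner B and the electronic interaction energy of -21.0 kcal/mol between them add up to the barrier of 9.6 kcal/mol in electronic energy above the separated molecules at B3LYP-D3(BJ)/def2-SVP in the gas phase.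

For the height you asked about, the calculation gives a 16.4 kcal/mol barrier in enthalpy above the complex of the two partners at ωB97M-V/def2-TZVP//B3LYP-D3(BJ)/def2-SVP in the gas phase. Where does the step end? The path closes with a reaction energy that comes to -38.2 kcal/mol in enthalpy between the minima at the two ends of the path at ωB97M-V/def2-TZVP//B3LYP-D3(BJ)/def2-SVP in the gas phase.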